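`CC(C)[C@@H:6]([CH2:4][CH:3]=[CH2:7])[CH:8]=[CH2:9]>>CC(C)/[CH:6]=[CH:8]/[CH2:9][CH2:7][CH:3]=[CH2:4]`

`CO[C@@H:6]([CH2:4][CH:3]=[CH2:7])[CH:8]=[CH2:9]>>CO/[CH:6]=[CH:8]/[CH2:9][CH2:7][CH:3]=[CH2:4]`

The two reactions drawn here belong to one class: read from left to right, each is a Cope rearrangement.

Both the isopropyl member and the methoxy member start from the same six-carbon chain, running C7, C3, C4, C6, C8, C9, with a double bond at each end: C3-C7 at one end and C8-C9 at the other. In both, the new bond C7-C9 forms between the two chain ends, and C4-C6, the single bond in the middle of the chain, breaks. In the same step, C3-C7 drops to a single bond, C8-C9 drops to a single bond, C3-C4 rises to a double bond and C6-C8 rises to a double bond. The one change is the group on C6: the isopropyl member has an isopropyl group there, joined through carbon, and the methoxy member has a methoxy group, joined through oxygen. That group sits directly on a reacting atom, the one that loses its bond to C4. Each product is an open-chain diene with a terminal double bond, C3-C4, and an internal one, C6-C8, drawn trans and carrying the group.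

Either member's barrier starts from the reactant at its lowest located minimum; the barriers are given in electronic energy, in the gas phase; which barrier is the lower is said only for gaps over 1.0 kcal/mol; both levels use one set of geometries, optimised at B3LYP-D3(BJ)/def2-SVP.

At M06-2X/def2-TZVP one finds a barrier of 35.8 kcal/mol for the isopropyl member and of 36.4 kcal/mol for the methoxy member; the gap, 0.6 kcal/mol, is too close to call.

The isopropyl member's barrier stands at 37.9 kcal/mol and the methoxy member's at 39.3 kcal/mol at ωB97M-V/def2-TZVP: the two lie 1.4 kcal/mol apart, and the isopropyl member has the lower barrier.

Between M06-2X/def2-TZVP and ωB97M-V/def2-TZVP the two barriers move by +2.1 kcal/mol (the isopropyl member) and +2.9 kcal/mol (the methoxy member); the methoxy member's barrier less the isopropyl member's makes a gap of +0.6 kcal/mol before the change and of +1.4 kcal/mol after, a move of 0.8 kcal/mol.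

Across 249 counted pairs of 192 reactions in this class, a barrier's move has a median size of 2.4 kcal/mol, a gap's move one of 0.3 kcal/mol, and eight of ten gaps move by no more than 0.5 kcal/mol; 147 of the pairs have a gap that is called at M06-2X/def2-TZVP: at ωB97M-V/def2-TZVP the order is kept in 133 of these, turned round in none and too close to call in 14; the count takes in this pair too.

Should a further pair of this class come up, the gap at M06-2X/def2-TZVP stands for the gap at ωB97M-V/def2-TZVP, give or take 0.5 kcal/mol in eight cases of ten; a barrier by itself moves by 2.4 kcal/mol in the median, at least twice as far as a gap (0.3 kcal/mol); these numbers leave aside how near either level comes to the truth.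

The gap of this pair moves by 0.8 kcal/mol, which lies beyond the 0.5 kcal/mol that covers eight cases of ten; too close to call at M06-2X/def2-TZVP, the pair's order is called at ωB97M-V/def2-TZVP: the isopropyl member has the lower barrier.

How often such an estimate holds was counted on some computed cases of the class; for further cases it may hold less often.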